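In `COC(=O)[C:6]([C:2](F)=[CH2:3])=[N+:4]=[N-:8]>>COC(=O)[C:6]1=[C:2](F)[CH2:3][N:8]=[N:4]1`, the carbon C6 on the left carries the ester group and the diazo group, with N4 bound to C6 and N8 as the terminal nitrogen. Its neighbour C2 bears a fluorine atom and is double-bonded to C3, a methylene end with two hydrogens. As drawn, from left to right, this step is a 1,5-electrocyclisation of a vinyldiazo compound to a 3H-pyrazole. In the reactant, the five atoms C3, C2, C6, N4 and N8 form an unbranched chain, with a formal positive charge on N4 and a formal negative charge on N8. C3-N8 forms and joins the two ends of that chain, and no bond breaks. C3-C2 drops to a single bond, and C2-C6 rises to a double bond. The carbon-nitrogen bond from C6 to the diazo group is drawn double on the left and single on the right. The product is a five-membered ring of three carbon atoms and two nitrogen atoms, and it is drawn with no formal charges. C3 is its saturated ring carbon, bound to two hydrogens, C2 and N8. The new carbon-carbon double bond joins the ring carbon that bears fluorine to the ring carbon that bears the ester group. One set of geometries, optimised at B3LYP-D3(BJ)/def2-SVP, serves both levels; all energies are electronic energies in the gas phase; a reaction energy is the difference between the reactant and the product, each at its lowest located minimum. At B3LYP-D3(BJ)/def2-SVP this step's reaction energy is 5.0 kcal/mol; at ωB97M-V/def2-TZVP it is -1.7 kcal/mol; the shift is -6.7 kcal/mol; the two levels give the reaction energy opposite signs. Among the 97 steps counted for this class, the median shift is -6.7 kcal/mol and eight of ten fall between -7.8 kcal/mol and -5.7 kcal/mol; among those counted, this step lies inside that span. On a further step of the class, the estimate of the reaction energy at ωB97M-V/def2-TZVP is the value at B3LYP-D3(BJ)/def2-SVP less 6.7 kcal/mol, with a margin of 1.1 kcal/mol (how far the span above reaches from its median); such a margin covers the move from one level to the other and says nothing of the error left at the second. On this step 5.0 kcal/mol less 6.7 kcal/mol gives -1.7 kcal/mol, which is the value computed at ωB97M-V/def2-TZVP to the tenth.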